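`FC(F)(F)[C:6]#[N+:5][O-:7].O=C1C=CC(=O)[CH:4]=[C:2]1F`

Look at the ring of five atoms in which the bonds change. Three of them, C6, N5 and O7, come from `[O-:7][N+:5]#[C:6]C(F)(F)F`, and the other two, C2 and C4, come from `O=C1C=CC(=O)[C:2](F)=[CH:4]1`. The open-chain molecule has the trifluoromethyl group on C6 and is drawn with a triple bond from C6 to N5. N5 bears a formal plus charge and O7 a formal minus charge. The other molecule is a six-membered ring with two carbonyl groups. In it, C2 carries the fluorine atom, C4 carries a hydrogen, and the two are joined by a double bond. Each of them sits next to a carbonyl carbon. Write the whole change out and you get `FC(F)(F)[C:6]#[N+:5][O-:7].O=C1C=CC(=O)[CH:4]=[C:2]1F>>O=C1C=CC(=O)[C@H:4]2[O:7][N:5]=[C:6](C(F)(F)F)[C@@:2]12F`.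

Now read round the ring. Which bonds have to change? C6 has to reach C2 and O7 has to reach C4, so two bonds form: C6-C2 and O7-C4. C2-C4 drops to a single bond. C6-N5, drawn triple on the left, is drawn double on the right. The molecule drawn on the right has a five-membered ring fused to the six-membered one, with the fluorine still on C2 and the hydrogen still on C4.

The step drawn here, read from left to right, is a 1,3-dipolar cycloaddition of a nitrile oxide to an alkene.

What is open? Where along the path does the transition state lie? How high is the barrier? How many stages does the path have? Do the two new bonds change together or one after the other? And what energy separates the two ends of the path? Let us go along the path from the reactant end and take these as they come.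

You need two conventions for this. What follows is electronic energy at B3LYP-D3(BJ)/def2-SVP in the gas phase wherever nothing else is named, with each barrier counted from the complex of the two partners. By bond order is meant the Wiberg bond order in the IAO basis, by charge the IAO charge.

Take the two gaps that the new bonds have to span, C6-C2 and O7-C4. At 2% of the stretch of the path in which the bonds change the electronic energy at B3LYP-D3(BJ)/def2-SVP in the gas phase is 9.1 kcal/mol above the complex of the two partners, with C6-C2 at 2.50 Å (bond order 0.06), O7-C4 at 2.59 Å (0.05).

Where is the top of the climb? The transition state comes at 35% of the stretch of the path in which the bonds change, and judged by how far the bond changes have come, the transition state is early. How high is it? The calculation gives a barrier in electronic energy above the complex of the two partners at B3LYP-D3(BJ)/def2-SVP in the gas phase that comes to 16.5 kcal/mol. Beside it stands a barrier in electronic energy above the complex of the two partners at ωB97M-V/def2-TZVP//B3LYP-D3(BJ)/def2-SVP in the gas phase that comes to 19.2 kcal/mol.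

And the number of stages? The path has a single stage.

Now watch each new bond on its own, and take the question of their order. C6-C2 reaches half of its change at 45% of the stretch of the path in which the bonds change. O7-C4 reaches half of its change at 56% of that stretch.

Next, go past the saddle point and read the two distances again, along with the energy. At 77% of the stretch of the path in which the bonds change the electronic energy at B3LYP-D3(BJ)/def2-SVP in the gas phase is 5.2 kcal/mol below the complex of the two partners, with C6-C2 at 1.65 Å (bond order 0.85), O7-C4 at 1.91 Å (0.64). The point at 77% of that stretch is not the path's end: its energy stands 22.1 kcal/mol above the minimum at the product end of the path. The step carries a reaction energy of -27.3 kcal/mol in electronic energy between the minima at the two ends of the path at B3LYP-D3(BJ)/def2-SVP in the gas phase. On the same geometries the more reliable ωB97M-V/def2-TZVP gives this step a reaction energy of -37.5 kcal/mol.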